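`[CH:3]#[N+:2][NH-:1].CC(C)O[CH:6]=[C:5](C)C`

Look at the alkene first, as you would at the board. C6 carries an isopropoxy group through its oxygen, plus one hydrogen, and its neighbour C5 carries two methyl groups. The other partner is a chain of three atoms, C3, N2 and N1, with a hydrogen on each end, a positive charge on N2 and a negative charge on N1. Here is the step as drawn: `[CH:3]#[N+:2][NH-:1].CC(C)O[CH:6]=[C:5](C)C>>CC(C)O[C@H:6]1[NH:1][N:2]=[CH:3][C:5]1(C)C`. As drawn, from left to right, this step is a 1,3-dipolar cycloaddition of a nitrile imine to an alkene. Two bonds form, C3-C5 and N1-C6, while N2-C3 drops from a triple to a double bond and C5-C6 drops to a single bond in a new ring of five atoms.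

What should you expect from these structures? The forecaster reasoned that an alkene bearing this oxygen should react readily with the dipole. It expected a counterweight from contacts at the two methyl groups on C5 and at the alkoxy group on C6. It also expected the lost conjugation between the oxygen lone pair and the alkene to raise the barrier. And the reaction energy? The forecaster reasoned that two pi bonds would be traded for two new sigma bonds at the expense of a high-energy dipole. The forecaster expected the two methyl groups and the alkoxy group to trim that gain somewhat.

So how high is the saddle point? For every figure to come, here the level is ωB97M-V/def2-TZVP//B3LYP-D3(BJ)/def2-SVP in the gas phase, energies are told in electronic energy and a barrier is measured from the separated molecules, save where something else is named. The calculation gives a 9.1 kcal/mol barrier at ωB97M-V/def2-TZVP//B3LYP-D3(BJ)/def2-SVP in the gas phase, in electronic energy, above the separated molecules. The blind forecast of 11.0 kcal/mol for the barrier in electronic energy above the separated molecules at ωB97M-V/def2-TZVP//B3LYP-D3(BJ)/def2-SVP in the gas phase proved 1.9 kcal/mol too high, which counts as a hit.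

Now you can walk through the kinds of energy. One step on from the bare number stands a 10.7 kcal/mol barrier at ωB97M-V/def2-TZVP//B3LYP-D3(BJ)/def2-SVP in the gas phase, in electronic energy with zero-point energy, above the separated molecules. The enthalpy of activation is the heat taken up at constant pressure in going from the starting molecules to the saddle point. For this step you find a 10.0 kcal/mol barrier at ωB97M-V/def2-TZVP//B3LYP-D3(BJ)/def2-SVP in the gas phase, in enthalpy, above the separated molecules. What of free energy? Here you read a 22.7 kcal/mol barrier at ωB97M-V/def2-TZVP//B3LYP-D3(BJ)/def2-SVP in the gas phase, in free energy (harmonic, 1 atm), above the separated molecules. Treat the low modes after Grimme and you have a 22.9 kcal/mol barrier at ωB97M-V/def2-TZVP//B3LYP-D3(BJ)/def2-SVP in the gas phase, in free energy (low modes after Grimme, 1 atm), above the separated molecules. Change the standard state and the harmonic figure becomes a 20.8 kcal/mol barrier at ωB97M-V/def2-TZVP//B3LYP-D3(BJ)/def2-SVP in the gas phase, in free energy (harmonic, 1 M), above the separated molecules. The same change in the Grimme treatment brings a 21.0 kcal/mol barrier at ωB97M-V/def2-TZVP//B3LYP-D3(BJ)/def2-SVP in the gas phase, in free energy (low modes after Grimme, 1 M), above the separated molecules.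

From where do you count? Move your zero and the calculation yields a 14.6 kcal/mol barrier at ωB97M-V/def2-TZVP//B3LYP-D3(BJ)/def2-SVP in the gas phase, in electronic energy, above the complex of the two partners. In free energy the same zero gives a 16.9 kcal/mol barrier at ωB97M-V/def2-TZVP//B3LYP-D3(BJ)/def2-SVP in the gas phase, in free energy (low modes after Grimme, 1 M), above the complex of the two partners. Counted from the complex of the two partners the barrier in electronic energy at B3LYP-D3(BJ)/def2-SVP in the gas phase is 7.3 kcal/mol higher than counted from the separated molecules. The depth of the complex is no sharp number here: in a double-zeta basis close partners borrow each other's basis functions, and that lowers both the complex and the transition state by a few kcal/mol against the separated molecules.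

Where does the step lead? The first figure is a -54.5 kcal/mol reaction energy at B3LYP-D3(BJ)/def2-SVP in the gas phase, in electronic energy, between the minima at the two ends of the path. Next comes a -62.9 kcal/mol reaction energy at ωB97M-V/def2-TZVP//B3LYP-D3(BJ)/def2-SVP in the gas phase, in electronic energy, between the minima at the two ends of the path. The calculation also has a -68.5 kcal/mol reaction energy at ωB97M-V/def2-TZVP//B3LYP-D3(BJ)/def2-SVP in the gas phase, in electronic energy, between the separate, relaxed molecules of the two sides. The blind forecast of -48.0 kcal/mol for the reaction energy in electronic energy between the separate, relaxed molecules of the two sides at ωB97M-V/def2-TZVP//B3LYP-D3(BJ)/def2-SVP in the gas phase proved 20.5 kcal/mol too high.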